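`C=[CH:4][N@H+:5](CN)[O-:8]`

Before any number is trusted, it has to be clear what the step does. C4-O8 forms and N5-C4 breaks; these are the two bonds that change. The whole reaction is `C=[CH:4][N@H+:5](CN)[O-:8]>>C=[CH:4][O:8][NH:5]CN`. In the starting structure `C=[CH:4][N@@H+:5]([O-:8])CN` the vinyl carbon C4 is bonded to N5, which carries a formal positive charge, a hydrogen, the aminomethyl group and the oxygen O8 with its formal negative charge. In `C=[CH:4][O:8][NH:5]CN` the vinyl group stands on O8, while O8 and N5 stay joined and both formal charges are gone. The vinyl group moves from nitrogen to the neighbouring oxygen. At the saddle point the reacting atoms C4, N5 and O8 form a ring of three atoms.

What has to be known next? How high is the climb to that saddle point? And how does the answer depend on the level that is asked? A barrier is always a barrier at some level. The convention comes ahead of any energy: what follows is electronic energy at B3LYP-D3(BJ)/def2-SVP in the gas phase wherever nothing else is named, with each barrier counted from the minimum at the reactant end of the path. The saddle point and the minima on both sides of it were optimised at that level, and every other level named below is a single point on those structures.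

Now the height of the climb, taking the geometry's own level at the start and then the other two. In the calculation, keeping the structures of the saddle point and of the minima on both sides as B3LYP-D3(BJ)/def2-SVP gave them, the barrier in electronic energy above the minimum at the reactant end of the path in the gas phase is 29.5 kcal/mol at B3LYP-D3(BJ)/def2-SVP, 28.7 kcal/mol at B3LYP/def2-SVP and 30.9 kcal/mol at M06-2X/def2-TZVP.

Where does the path end in energy? At the geometry's own level the product side comes out with a -26.9 kcal/mol reaction energy in electronic energy between the minima at the two ends of the path at B3LYP-D3(BJ)/def2-SVP in the gas phase. The same structures give a -28.6 kcal/mol reaction energy in electronic energy between the minima at the two ends of the path at B3LYP/def2-SVP//B3LYP-D3(BJ)/def2-SVP in the gas phase. The third level yields a -22.8 kcal/mol reaction energy in electronic energy between the minima at the two ends of the path at M06-2X/def2-TZVP//B3LYP-D3(BJ)/def2-SVP in the gas phase.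

What remains to be asked is how the barrier stands against the geometry's own level. What does the dispersion term do to it? Computed for this saddle point, at B3LYP-D3(BJ)/def2-SVP, in electronic energy, the D3(BJ) dispersion term moves the barrier, counted from the minimum at the reactant end of the path, by 0.8 kcal/mol, which counts as about the same. And what does the change to the third level do? For this same step, going from B3LYP-D3(BJ)/def2-SVP to M06-2X/def2-TZVP//B3LYP-D3(BJ)/def2-SVP, in electronic energy in the gas phase, raises the barrier, counted from the minimum at the reactant end of the path, by 1.4 kcal/mol.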